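`C=C[C:8](C(=O)OC)=[N+:6]=[N-:3].C1[CH:4]=[CH:1]1`

The ring in which the bonds change has five atoms: C8, N6 and N3 of the diazo ester `C=C[C:8](C(=O)OC)=[N+:6]=[N-:3]`, with C1 and C4 of cyclopropene `C1[CH:4]=[CH:1]1`. In the diazo ester, C8 is the diazo carbon. It carries a vinyl group and a methyl ester group, the latter joined through its carbonyl carbon, and it is doubly bonded to N6. As drawn, N6 bears a formal positive charge and the terminal N3 a formal negative charge. Cyclopropene is a carbon ring of three atoms: C1 and C4 share its double bond, each bears one hydrogen, and a methylene carbon links the two. In one step, C8-C4 forms at one end of that double bond and N3-C1 forms at the other, while C8-N6 drops to a single bond and C4-C1 drops to a single bond. The product `C=C[C@:8]1(C(=O)OC)[N:6]=[N:3][C@@H:1]2C[C@H:4]12` holds a new ring of five atoms with a double bond between N6 and N3, and the formal charges are gone. C8 now bears single bonds to C4 and N6, and C1 and C4 are saturated ring carbons.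

The numbers of 39 reactions of our own computing, each, as drawn, a 1,3-dipolar cycloaddition of a diazo compound to an alkene, stand together on a card (a summary in numbers, counted over reactions of one class) of this reaction's class; they all pair a diazo compound with an (E)-1,2-disubstituted alkene, a (Z)-1,2-disubstituted or trisubstituted alkene, a cyclopropene, or a doubly activated cyclic alkene; their size: 9 to 12 non-hydrogen atoms in all. Electronic energies throughout, at ωB97M-V/def2-TZVP//B3LYP-D3(BJ)/def2-SVP in the gas phase; barriers are measured from the separated molecules. The barriers on the card centre on a median of 10.6 kcal/mol and, for eight of ten, stay between 6.7 kcal/mol and 15.2 kcal/mol. As an estimate for a member left out, the median of the others has a mean absolute error of 2.9 kcal/mol; for 38% of the members it lies within two kcal/mol. The card's estimate for this reaction, made without it, comes to 10.5 kcal/mol. The barrier that the calculation finds for this reaction is 12.5 kcal/mol. Held against the range that eight in ten of the card's barriers fill, this barrier lies inside it. The estimate came out 2.0 kcal/mol too low, a miss smaller than the card's mean error of 2.9 kcal/mol. At the saddle point, in eight of ten of the card's reactions C8-C4 measures between 2.13 Å and 2.32 Å; the card's estimate is 2.21 Å, the calculated length 2.35 Å; in eight of ten of the card's reactions N3-C1 measures between 2.16 Å and 2.43 Å; the card's estimate is 2.30 Å, the calculated length 2.21 Å.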